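Faced with `O=C[C:6]([CH:3]=[CH2:7])=[CH2:9].C/[N:5]=[CH:4]/c1ccncc1>>C[N:5]1[CH2:7][CH:3]=[C:6](C=O)[CH2:9][C@H:4]1c1ccncc1`, the forecaster reasoned that a six-membered ring would close onto the carbon-nitrogen double bond of the imine. As drawn, from left to right, this step is a hetero-Diels-Alder reaction of a diene with a heterodienophile. Partner A is `[CH2:7]=[CH:3][C:6](=[CH2:9])C=O`, which bears C3, C6, C7 and C9, and partner B is `C/[N:5]=[CH:4]/c1ccncc1`, which bears C4 and N5.

What does the drawing settle by itself? The formyl group stands on C6, the pyridine ring on C4 and the methyl group on N5. C9 and C7 are the two ends of the diene, with C9 joined to C6 and C7 joined to C3. Two bonds form, C9-C4 and C7-N5. C6-C3 rises to a double bond, while C9-C6, C3-C7 and C4-N5 each drop to a single bond. The product ring runs through N5, C7, C3, C6, C9 and C4, which makes six atoms.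

Which of the two new bonds should be the shorter at the transition state? The forecaster reasoned that the formyl group would withdraw electron density most strongly at C9. It reasoned that C9 would be the most electrophilic point of the diene, and that bond formation should run ahead there. It held that the pyridine ring should best stabilise any partial radical or cationic character on C4, but it was mistaken about cationic character, which this electron-poor ring is ill suited to stabilise. The forecaster thought that N5 would engage only loosely at the transition state. It reasoned that C7-N5 would stay long because the small nitrogen would form its bond late. The forecaster expected C9-C4 to be shorter than C7-N5.

How high should the barrier be, and where should the transition state lie? The forecaster judged that neither partner was strongly activated for the other. It reasoned that the gas phase would offer no stabilisation of a polarized transition state, and it expected the barrier to reflect both points. The transition state should stand at a central stage between the reactants and the product.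

What does the saddle point look like in the calculation? It is a true saddle point, with a single imaginary frequency of 505i cm-1. The optimised structure has C9-C4 measuring 2.57 Å at the transition state. The forecast of 2.15 Å for C9-C4 is 0.42 Å shorter than the calculated value. The other new bond comes out with C7-N5 measuring 1.89 Å. The forecast of 2.40 Å for C7-N5 is 0.51 Å longer than the calculated value. For scale, the finished ring has C9-C4 measuring 1.54 Å at the product end of the path and C7-N5 measuring 1.46 Å.

How far have the bonds come at that point? For this question, the bond orders are of Wiberg's kind, in the IAO basis and the charges are IAO charges, at B3LYP-D3(BJ)/def2-SVP. The two new bonds show a bond order of 0.22 for C9-C4 at the transition state and a bond order of 0.51 for C7-N5. Within the diene, the calculation has a bond order of 1.30 for C6-C3, a bond order of 1.53 for C9-C6 and a bond order of 1.38 for C3-C7. The old imine bond stands at a bond order of 1.53 for C4-N5. On average the two forming bonds stand at 36% of their change in bond order. The blind forecast that the transition state would be central does not hold: the transition state is early.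

How does the motion run from one end to the other? The path has a single stage, and along the path C7-N5 changes before C9-C4. In the motion across the saddle point, of the stretching of the two forming bonds in the imaginary mode, C7-N5 makes up 88%.

That leaves the energy. Here the level is ωB97M-V/def2-TZVP//B3LYP-D3(BJ)/def2-SVP in the gas phase, energies are told in electronic energy and a barrier is measured from the separated molecules, save where something else is named. Between the two ends of the step lies a -37.1 kcal/mol reaction energy at ωB97M-V/def2-TZVP//B3LYP-D3(BJ)/def2-SVP in the gas phase, in electronic energy, between the separate, relaxed molecules of the two sides.

What does the saddle point cost each partner? The 19.8 kcal/mol of electronic energy to distort partner A, the 5.5 kcal/mol of electronic energy to distort partner B and the electronic interaction energy of -11.5 kcal/mol between them add up to the barrier of 13.8 kcal/mol in electronic energy above the separated molecules at B3LYP-D3(BJ)/def2-SVP in the gas phase. The electronic distortion energy of partner B at B3LYP-D3(BJ)/def2-SVP in the gas phase, 5.5 kcal/mol, is smaller than that of partner A, 19.8 kcal/mol.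

And the height of the climb itself? The calculation settles on a 20.1 kcal/mol barrier at ωB97M-V/def2-TZVP//B3LYP-D3(BJ)/def2-SVP in the gas phase, in electronic energy, above the separated molecules. The blind forecast of 26.0 kcal/mol for the barrier in electronic energy above the separated molecules at ωB97M-V/def2-TZVP//B3LYP-D3(BJ)/def2-SVP in the gas phase lies 5.9 kcal/mol over the calculated value.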